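The question: which bonds change in the step `CO[C:3]1=[N:4][C@H:9](OC(C)=O)[CH2:8]1>>CO[C:3](/[N:4]=[CH:9]/OC(C)=O)=[CH2:8]`, and how high is its barrier?

C8-C9 has to break, and no bond forms between atoms that were apart. Three other bonds change their order as drawn: C8-C3 rises to a double bond, N4-C9 rises to a double bond and C3-N4 drops to a single bond. These are the four bonds of the reactant's ring, so every ring bond is touched.

The reactant is a four-membered ring made of C3, N4, C9 and C8. C3 carries a methoxy group and is doubly bonded to N4. C9 stands between N4 and C8 and carries one hydrogen and an acetoxy group, joined through its oxygen; it is the one stereocentre of the reactant. C8 is a methylene group bonded to C9 and to C3.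

Take away C8-C9 and the ring is an open chain. C8 ends as a terminal methylene group on C3, C3 keeps its methoxy group, and N4 links C3 to C9. C9 keeps its hydrogen and its acetoxy group, but it carries a double bond to N4 and is no stereocentre in the product. The product thus reads as a chain of C8, C3, N4 and C9 with a double bond at each end and a single bond in the middle. The reactant's ring holds one double bond, and the open chain holds two.

No hydrogen moves: C8 has two hydrogens on both sides of the arrow, and C9 has one. The methoxy and acetoxy groups stay on their carbons, and neither side bears a formal charge. The whole change is therefore confined to the ring atoms: a ring opening that yields an isomer of the reactant.

What remains is the height of the barrier to this opening.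

Energies are electronic, at B3LYP-D3(BJ)/def2-SVP; the barrier is counted from the minimum at the reactant end of the path; each number in a solvent rests on single points at the gas-phase geometries and is set against the gas phase; 0.5 kcal/mol or less counts as about the same.

For this ring opening the calculation finds a barrier of 29.4 kcal/mol in the gas phase.

In the conductor-like model acetonitrile raises the barrier by 1.2 kcal/mol and toluene raises it by 0.6 kcal/mol.

In SMD acetonitrile raises the barrier by 2.1 kcal/mol and toluene raises it by 1.4 kcal/mol.

Between the conductor-like model and SMD the barrier differs most for acetonitrile: by 0.9 kcal/mol, SMD's being the higher.

By charge is meant the IAO charge.

The labelled atoms are C3, N4, C8 and C9, the atoms of the ring as drawn, and at them C8-C9 breaks, C8-C3 rises to a double bond, N4-C9 rises to a double bond and C3-N4 drops to a single bond.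

The labelled atoms bear 0.11 e more charge, whatever its sign, at the transition state than at the reactant end of the path.

Take 100 steps computed alike whose labelled atoms bear over 0.10 e more charge, signs aside, at the transition state: acetonitrile in the conductor-like model lowers the barrier in 64 of them, leaves it about the same in 20 and raises it in 16; this step is among the 16 with the higher barrier; in SMD acetonitrile raises this step's barrier.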